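`FC(F)(F)[c:12]1[c:1]([O:9][CH2:8][CH:13]=[CH2:2])[cH:10][cH:6][cH:11][cH:7]1`

A: Start with the bonds. C12-C2 forms and O9-C8 breaks, both in the same step. The starting ether is `FC(F)(F)[c:12]1[c:1]([O:9][CH2:8][CH:13]=[CH2:2])[cH:10][cH:6][cH:11][cH:7]1`, and the allyl group leaves O9 to end on C12, the ring carbon that already bears the trifluoromethyl group.

B: Then C12 has four carbon neighbours in `FC(F)(F)[C@@:12]1([CH2:2][CH:13]=[CH2:8])[C:1](=[O:9])[CH:10]=[CH:6][CH:11]=[CH:7]1`. What happens to the bonds in between?

A: C1-O9 rises to a double bond, and that gives the ketone. In the allyl part C8-C13 rises to a double bond, while C13-C2 drops to a single bond. The terminal carbon of the ether becomes the attached carbon of the product.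

B: And the shape at the saddle point?

A: The ring of the reacting atoms at the saddle point is a boat. The geometries come from B3LYP-D3(BJ)/def2-SVP; every other level is a single point on them.

B: Then my questions are these. How far does the barrier differ when these structures are evaluated at another level? In which direction does each change go? State your convention before any energy.

A: Throughout, the level is B3LYP-D3(BJ)/def2-SVP in the gas phase and the energies are given in electronic energy, unless something else is named; a barrier is counted from the reactant at its lowest located minimum. I take the other basis set with the same functional to begin with: in electronic energy in the gas phase, the change from B3LYP-D3(BJ)/def2-SVP to B3LYP-D3(BJ)/6-31G(d)//B3LYP-D3(BJ)/def2-SVP lowers the barrier, counted from the reactant at its lowest located minimum, by 1.9 kcal/mol.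

B: Now the other functionals, one after another.

A: For the next level, in electronic energy in the gas phase, the change from B3LYP-D3(BJ)/def2-SVP to M06-2X/6-311+G(d,p)//B3LYP-D3(BJ)/def2-SVP raises the barrier, counted from the reactant at its lowest located minimum, by 6.8 kcal/mol. Next in line, in electronic energy in the gas phase, the change from B3LYP-D3(BJ)/def2-SVP to PBE0-D3(BJ)/def2-TZVP//B3LYP-D3(BJ)/def2-SVP raises the barrier, counted from the reactant at its lowest located minimum, by 3.4 kcal/mol. To close the series, in electronic energy in the gas phase, the change from B3LYP-D3(BJ)/def2-SVP to ωB97M-V/def2-TZVP//B3LYP-D3(BJ)/def2-SVP raises the barrier, counted from the reactant at its lowest located minimum, by 7.4 kcal/mol.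

B: Those are differences. How high is the barrier itself at each level, in the same order?

A: Computed on these structures, with the saddle point and the minima on both sides kept as optimised at B3LYP-D3(BJ)/def2-SVP, the barrier in electronic energy above the reactant at its lowest located minimum in the gas phase comes to 38.4 kcal/mol at B3LYP-D3(BJ)/def2-SVP, 36.5 kcal/mol at B3LYP-D3(BJ)/6-31G(d), 45.2 kcal/mol at M06-2X/6-311+G(d,p), 41.9 kcal/mol at PBE0-D3(BJ)/def2-TZVP and 45.8 kcal/mol at ωB97M-V/def2-TZVP.

B: The product has a quaternary carbon and a ketone where the reactant had a benzene ring. What does the calculation say about the energy of the product side against the reactant side?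

A: At the geometry's own level the step has a 12.7 kcal/mol reaction energy in electronic energy between the separate, relaxed molecules of the two sides at B3LYP-D3(BJ)/def2-SVP in the gas phase. With the other basis set it has an 11.4 kcal/mol reaction energy in electronic energy between the separate, relaxed molecules of the two sides at B3LYP-D3(BJ)/6-31G(d)//B3LYP-D3(BJ)/def2-SVP in the gas phase.

B: And the remaining three?

A: The single points give an 11.4 kcal/mol reaction energy in electronic energy between the separate, relaxed molecules of the two sides at M06-2X/6-311+G(d,p)//B3LYP-D3(BJ)/def2-SVP in the gas phase. Then comes a 12.5 kcal/mol reaction energy in electronic energy between the separate, relaxed molecules of the two sides at PBE0-D3(BJ)/def2-TZVP//B3LYP-D3(BJ)/def2-SVP in the gas phase. The series ends with a 10.3 kcal/mol reaction energy in electronic energy between the separate, relaxed molecules of the two sides at ωB97M-V/def2-TZVP//B3LYP-D3(BJ)/def2-SVP in the gas phase.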